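`CC(=O)O[C:3]1=[CH:7][CH:2]=[CH:4][C@H:6]1[SiH3:9]`

When the silyl group leaves C6 of a substituted cyclopentadiene, which ring neighbour receives it: C4, which bears a hydrogen, or C3, which bears the acetoxy group? The starting structure is `CC(=O)O[C:3]1=[CH:7][CH:2]=[CH:4][C@H:6]1[SiH3:9]`. Its ring of five carbon atoms has two double bonds, one between C3 and C7, the other between C2 and C4. C6 is the only saturated ring carbon, and it holds the silyl group and a hydrogen.

Path 1 carries the silyl group from C6 to C4 and ends at `CC(=O)O[C:3]1=[CH:6][C@H:4]([SiH3:9])[CH:2]=[CH:7]1`. Si9-C6 breaks and Si9-C4 forms. C6-C3 rises to a double bond, C2-C7 rises to a double bond, C4-C2 drops to a single bond and C7-C3 drops to a single bond. Path 2 carries the silyl group from C6 to C3 and ends at `CC(=O)O[C@@:3]1([SiH3:9])[CH:7]=[CH:2][CH:4]=[CH:6]1`. Si9-C6 breaks here too, and Si9-C3 forms. C6-C4 rises to a double bond, C7-C2 rises to a double bond, C3-C7 drops to a single bond and C2-C4 drops to a single bond. C3 then holds both the acetoxy group and the silyl group.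

The fork leaves several questions open. What does each transition state look like in its changing bonds? How high is each barrier? Do the two paths differ in how the silyl group travels? Where does each product lie relative to the reactant?

By bond order is meant the Wiberg bond order in the IAO basis, at B3LYP-D3(BJ)/def2-SVP. Take path 1, where silicon passes from C6 to C4. Si9-C4 stands at 49% of its change in bond order at the transition state of path 1, and Si9-C6 stands at 51% of its change in bond order. On average the two forming and breaking bonds stand at 50% of their change in bond order. Now take path 2, where silicon passes from C6 to C3. Si9-C3 stands at 53% of its change in bond order at the transition state of path 2, and Si9-C6 stands at 56% of its change in bond order. On average the two forming and breaking bonds stand at 55% of their change in bond order.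

With both transition states described, the barriers come next. What follows is electronic energy at ωB97M-V/def2-TZVP on geometries from B3LYP-D3(BJ)/def2-SVP in the gas phase wherever nothing else is named, with each barrier counted from the reactant at its lowest located minimum. The barrier in electronic energy above the reactant at its lowest located minimum at ωB97M-V/def2-TZVP//B3LYP-D3(BJ)/def2-SVP in the gas phase on path 2, 14.1 kcal/mol, and that on path 1, 13.4 kcal/mol, are about the same. Do these two barriers separate the paths? The barrier in electronic energy above the reactant at its lowest located minimum at ωB97M-V/def2-TZVP//B3LYP-D3(BJ)/def2-SVP in the gas phase of path 1 and that of path 2 lie 0.7 kcal/mol apart, which counts as about the same. Path 1 and path 2 lie too close to name a winner.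

What sets the two transition states apart? How evenly do the two silicon bonds change on each path? The synchronicity at the transition state of path 2, 0.97, and that at the transition state of path 1, 0.98, are about the same. Within each transition state, the bond being lost and the bond being made can be set side by side. At the transition state of path 1, Si9-C6 and Si9-C4 are about equally far along. At the transition state of path 2, Si9-C6 and Si9-C3 are about equally far along. Where on the path does each saddle point lie? The transition state is central in both paths.

The two products differ in the seat of the silyl group, on C4 in one and on C3 beside the acetoxy group in the other. The reaction energy in electronic energy between the separate, relaxed molecules of the two sides at ωB97M-V/def2-TZVP//B3LYP-D3(BJ)/def2-SVP in the gas phase on path 1, -0.6 kcal/mol, is lower than that on path 2, 6.1 kcal/mol. The two transition states also have a second pair of barriers: the barrier in electronic energy above the reactant at its lowest located minimum at B3LYP-D3(BJ)/def2-SVP in the gas phase on path 1, 15.0 kcal/mol, is lower than that on path 2, 16.1 kcal/mol.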